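Step to study: `c1c2c(cc(OC)c1)OC([C:4]([C@H]2C(C)C)=[CH2:3])=O.[CH:1]1CCCCC1>>C1CCC[CH:1]([CH2:3][C:4]2[C@H](c3c(OC2=O)cc(OC)cc3)C(C)C)C1`. Groups first. C3 is the methylene end, carrying two hydrogens and bonded to C4. C4 is the inner alkene carbon: it holds the ring carbonyl carbon on one side and, on the other, the ring carbon that bears the isopropyl group. That carbon sits right next to the reacting pair, and it is a stereocentre. C1 is the radical carbon of the cyclohexyl radical, with one hydrogen and two ring neighbours.

As drawn, the step is an addition of a carbon radical to the methylene end of an alkene that bears a carbonyl group. One bond forms, C3-C1, and C3-C4 falls to a single bond. As drawn, the product has its unpaired electron on C4, beside the carbonyl carbon.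

Questions for later me: how close are C3 and C1 at the saddle point? How long is C3-C4 there, measured against the drawn double bond and the drawn single bond? How high is the barrier, and how much energy comes out?

The transition state has C3-C1 of length 2.37 Å in the transition state and a C3-C4 distance of 1.35 Å at the transition state. The alkene as drawn shows C3-C4 at 1.33 Å at the reactant end. The product shows C3-C4 measuring 1.48 Å at the product end and a C3-C1 distance of 1.55 Å in the path's last minimum.

Now the energies: the measure is gas-phase electronic energy, from the two partners' complex. Behind the geometries and energies stands the neural network potential OrbMol v2. The climb for this addition comes out as a barrier of 5.8 kcal/mol. For the balance of the whole step, the calculation returns a reaction energy that comes to -26.7 kcal/mol from the first minimum to the last. The barrier is counted from a single arrangement and conformer of the partners, and a lower one is not ruled out. The potential approximates ωB97M-V in def2-TZVPD.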